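I start with `C[Si](C)(C)[C:4]([CH2:3][O:1][CH:6]=[CH2:8])=[CH2:9]` and look at what sits where. C4 carries the trimethylsilyl group. C4 is also double-bonded to the methylene C9 and single-bonded to the methylene C3. C3 hangs on O1. O1 is bonded to C6, and C6 is double-bonded to the terminal methylene C8. I have an allyl unit and a vinyl unit joined through one oxygen atom.

Now I compare with `C[Si](C)(C)[C:4](=[CH2:3])[CH2:9][CH2:8][CH:6]=[O:1]`. The two open ends are C8 and C9. C8-C9 forms. O1-C3 breaks. C3-C4 rises to a double bond. C4-C9 drops to a single bond. C8-C6 drops to a single bond. C6-O1 rises to a double bond, and that gives the aldehyde end. The silyl group stays on C4 throughout.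

I count the reacting atoms: O1, C3, C4, C9, C8, C6. Six atoms, one ring. In the calculation this six-membered ring at the saddle point has a boat shape.

One saddle point, then. How high is it? And from where do I count? I fix the convention before any number: barriers are counted from the reactant at its lowest located minimum; unless something else is named they are given in electronic energy, in the gas phase, at ωB97M-V/def2-TZVP//B3LYP-D3(BJ)/def2-SVP.

With that settled, the calculation gives a barrier of 38.2 kcal/mol in electronic energy above the reactant at its lowest located minimum at ωB97M-V/def2-TZVP//B3LYP-D3(BJ)/def2-SVP in the gas phase.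

Next, the starting point of the count. The reactant is a single molecule. The path itself ends in a minimum on the reactant side, and that is a zero of its own. What does the climb come to from there? The calculation gives a barrier of 38.2 kcal/mol in electronic energy above the minimum at the reactant end of the path at ωB97M-V/def2-TZVP//B3LYP-D3(BJ)/def2-SVP in the gas phase.

Now I keep the geometry and change only the level. What does each level make of the same structure? Side by side, the same saddle point gives a barrier in electronic energy above the reactant at its lowest located minimum in the gas phase of 32.2 kcal/mol at B3LYP-D3(BJ)/def2-SVP, 41.6 kcal/mol at M06-2X/def2-SVP, 33.8 kcal/mol at PBE0-D3(BJ)/def2-TZVP, 38.0 kcal/mol at ωB97X-D/def2-TZVP and 38.2 kcal/mol at ωB97M-V/def2-TZVP.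

I then take the geometry's own level as the reference and go through the shifts one at a time. According to the calculation, going from B3LYP-D3(BJ)/def2-SVP to PBE0-D3(BJ)/def2-TZVP//B3LYP-D3(BJ)/def2-SVP, in electronic energy in the gas phase, raises the barrier by 1.6 kcal/mol. Next in my list, going from B3LYP-D3(BJ)/def2-SVP to ωB97X-D/def2-TZVP//B3LYP-D3(BJ)/def2-SVP, in electronic energy in the gas phase, raises the barrier by 5.8 kcal/mol. For the remaining one, going from B3LYP-D3(BJ)/def2-SVP to M06-2X/def2-SVP//B3LYP-D3(BJ)/def2-SVP, in electronic energy in the gas phase, raises the barrier by 9.3 kcal/mol.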